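`c1ccc([C@H:2]2[CH:5]=[CH:6][CH2:7][N:9]=[N:1]2)nc1`

A pyridine ring sits on C2, joined through the ring carbon next to the pyridine nitrogen. C2 is a stereocentre of the reactant and also carries one hydrogen; its other two bonds go to N1 and to the alkene carbon C5. N9, the partner of N1, is bonded to C7, a methylene carbon with two hydrogens and no substituent. C6 links C7 to C5, and C5 and C6 each bear one hydrogen. The reaction as drawn is `c1ccc([C@H:2]2[CH:5]=[CH:6][CH2:7][N:9]=[N:1]2)nc1>>c1ccc(/[CH:2]=[CH:5]/[CH:6]=[CH2:7])nc1.[N:1]#[N:9]`. As drawn, from left to right, this step is a retro-Diels-Alder loss of dinitrogen from a 3,6-dihydropyridazine to a diene. The reactant `[CH:6]1=[CH:5][C@H:2](c2ccccn2)[N:1]=[N:9][CH2:7]1` is a six-membered ring of four carbons and two nitrogens, with one double bond between C5 and C6 and another between N9 and N1. The two nitrogens stand side by side, each bonded to one of the two saturated ring carbons, C2 and C7. Two bonds break in this step, C2-N1 and C7-N9, and both nitrogens leave the ring. N9-N1 becomes the triple bond of dinitrogen, `N#N`. Among the carbons, C2-C5 rises to a double bond, C6-C7 rises to a double bond, and C5-C6 drops to a single bond. The open chain `[CH2:7]=[CH:6]/[CH:5]=[CH:2]/c1ccccn1` is the diene, drawn E at the new C2-C5 double bond. C2 now bears the pyridine ring and one hydrogen as an alkene carbon, C7 is a terminal methylene, and the chain carries no stereocentre. Barriers from the reactant at its lowest located minimum, in electronic energy, in the gas phase, on geometries optimised at B3LYP-D3(BJ)/def2-SVP. This step's barrier is 6.4 kcal/mol at B3LYP-D3(BJ)/def2-SVP and 4.5 kcal/mol at B3LYP-D3(BJ)/def2-TZVP: it moves by -1.9 kcal/mol. Over 326 steps of the class, computed alike, that change has a median of -1.7 kcal/mol; its middle eight tenths run from -2.0 kcal/mol to -1.2 kcal/mol: this step lies inside that span. In eight of ten or more of these steps the class's median, added to the barrier at B3LYP-D3(BJ)/def2-SVP, gave the barrier at B3LYP-D3(BJ)/def2-TZVP to within 0.5 kcal/mol: on a next step of the class computed alike allow for that much. On this step itself 6.4 kcal/mol with the median added gives 4.7 kcal/mol, 0.2 kcal/mol from the 4.5 kcal/mol at B3LYP-D3(BJ)/def2-TZVP: within that allowance.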